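Which bonds does the step `CNC(=O)[c:3]1[n:9][n:2][cH:11][n:8][n:1]1.CO[C:5]#[CH:7]>>CNC(=O)[C@:3]12[N:9]=[N:2][C@H:11]([N:8]=[N:1]1)[CH:7]=[C:5]2OC` make, which does it change, and what stands at its reacting atoms?

On the ring of `CNC(=O)[c:3]1[n:9][n:2][cH:11][n:8][n:1]1`, C3 carries the methylamide group through its carbonyl carbon and C11 carries one hydrogen; on the triple bond of `[CH:7]#[C:5]OC`, C5 carries the methoxy group through oxygen and C7 carries one hydrogen. That ring has six members, four nitrogens and two carbons. The step drawn here, read from left to right, is a Diels-Alder reaction of an azine with an alkyne.

The product, `CNC(=O)[C@:3]12[N:1]=[N:8][C@H:11]([CH:7]=[C:5]1OC)[N:2]=[N:9]2`, is one molecule, a cage with C3 and C11 as bridgeheads and three two-atom bridges between them: N1-N8, N9-N2 and C5-C7. Two bonds form, C3-C5 and C11-C7: the two substituted carbons join, and the two hydrogen-bearing carbons join. No bond breaks in either molecule. In the former ring, C3-N1, C3-N9, N8-C11 and N2-C11 each drops to a single bond, while N1-N8 and N9-N2 each rises to a double bond. C5-C7 drops to a double bond. C3 and C11 each end with four single bonds. Each nitrogen ends with one single bond to carbon and one double bond to nitrogen. Neither side carries a formal charge.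

Both reaction energies are differences between the separate, relaxed molecules of the two sides, product side less reactant side; the geometries, the harmonic frequencies and the energies all come from one level, B3LYP-D3(BJ)/def2-SVP in the gas phase; throughout this class two molecules become one; the free energies refer to 298.15 K and to ideal gases at 1 atm each; by the entropy term is meant minus the temperature times the step's change of entropy: plus where entropy falls, minus where it rises. In electronic energy the reaction energy is -48.6 kcal/mol, in free energy -31.1 kcal/mol: this step's correction comes to +17.5 kcal/mol. +15.3 kcal/mol is the entropy term by itself: two freely moving molecules have become one, which trades translation and rotation for vibration; zero-point energy and thermal enthalpy account for the other +2.2 kcal/mol of the correction. Whatever the class, over 30,148 computed steps in which two molecules become one, the largest with 28 non-hydrogen atoms, the corrections have their median at +18.1 kcal/mol; +16.0 kcal/mol to +19.8 kcal/mol holds four in five; so the rule by the count of molecules reads, for a step of no known class: its electronic reaction energy plus 18.1 kcal/mol, with 2.1 kcal/mol as the margin. That margin comes from the classes counted, most of them cycloadditions, and does not hold for every class: many steps that join two molecules add only about 15 kcal/mol. Taken by itself, this class has 182 counted steps with a median correction of +17.7 kcal/mol, and +15.7 kcal/mol to +19.3 kcal/mol holds four in five; this step's own correction lies inside that range. With the class known, add 17.7 kcal/mol to a further step's electronic reaction energy to get the one in free energy, with a margin of 2.0 kcal/mol, the greatest distance from the median inside that range; at least four in five of the counted steps lie within it; such a margin covers the correction alone and says nothing of how accurate either reaction energy is. For this step the count of molecules alone leads to -30.5 kcal/mol, the calculation to -31.1 kcal/mol: a gap of 0.6 kcal/mol, inside the count's margin of 2.1 kcal/mol. With the class's median instead, -48.6 kcal/mol plus 17.7 kcal/mol makes -30.9 kcal/mol, 0.2 kcal/mol away from the computed -31.1 kcal/mol, inside the class's margin of 2.0 kcal/mol; on this step the class's rule is the closer of the two.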